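In the reaction `C[C:2]1=[N+:8]([O-:3])CCC1.C/[CH:7]=[CH:4]\OC(F)(F)F>>C[C@@:2]12CCC[N:8]1[O:3][C@@H:7](C)[C@H:4]2OC(F)(F)F`, C2 carries a methyl group and sits in a five-membered ring that also holds N8. N8 bears the formal positive charge and is bonded to O3, which carries the formal negative charge. On the alkene, C7 carries a methyl group and C4 a trifluoromethoxy group, whose oxygen is joined directly to C4. As drawn, two bonds form, C2-C4 and O3-C7. C2-N8 drops to a single bond, and C4-C7 drops to a single bond. In the product, C2 is a quaternary carbon, bonded to the methyl group, a ring methylene, N8 and C4.

The step drawn here, read from left to right, is a 1,3-dipolar cycloaddition of a nitrone to an alkene.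

The forecaster reasoned that the quaternary centre at C2 and the cis substitution should add a cost to the barrier of a ketonitrone with an unactivated alkene. The reaction energy would be negative because two new sigma bonds would replace the alkene pi bond and the weaker pi system of the nitrone. The forecaster judged that the quaternary carbon and the fused bicyclic framework should reduce that gain somewhat.

As for the numbers from here on, energies are given in electronic energy at ωB97M-V/def2-TZVP//B3LYP-D3(BJ)/def2-SVP in the gas phase and a barrier is counted from the separated molecules, unless something else is named. This step's numbers are for its exo transition state, which lies above the endo one. The calculation gives a barrier that comes to 15.6 kcal/mol in electronic energy above the separated molecules at ωB97M-V/def2-TZVP//B3LYP-D3(BJ)/def2-SVP in the gas phase. The blind forecast of 14.0 kcal/mol for the barrier in electronic energy above the separated molecules at ωB97M-V/def2-TZVP//B3LYP-D3(BJ)/def2-SVP in the gas phase came out 1.6 kcal/mol too low, which counts as a hit.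

The same saddle point can be quoted in other kinds of energy. Zero-point energy brings a barrier that comes to 17.1 kcal/mol in electronic energy with zero-point energy above the separated molecules at ωB97M-V/def2-TZVP//B3LYP-D3(BJ)/def2-SVP in the gas phase. Enthalpy brings a barrier that comes to 16.3 kcal/mol in enthalpy above the separated molecules at ωB97M-V/def2-TZVP//B3LYP-D3(BJ)/def2-SVP in the gas phase. The free energy of activation is the difference in Gibbs free energy between the saddle point and the chosen starting point, the quantity that enters a rate constant. The harmonic treatment yields a barrier that comes to 31.3 kcal/mol in free energy (harmonic, 1 atm) above the separated molecules at ωB97M-V/def2-TZVP//B3LYP-D3(BJ)/def2-SVP in the gas phase. The low modes after Grimme give a barrier that comes to 31.7 kcal/mol in free energy (low modes after Grimme, 1 atm) above the separated molecules at ωB97M-V/def2-TZVP//B3LYP-D3(BJ)/def2-SVP in the gas phase. The change of standard state leads to a barrier that comes to 29.4 kcal/mol in free energy (harmonic, 1 M) above the separated molecules at ωB97M-V/def2-TZVP//B3LYP-D3(BJ)/def2-SVP in the gas phase. With the low modes after Grimme, that standard state has a barrier that comes to 29.8 kcal/mol in free energy (low modes after Grimme, 1 M) above the separated molecules at ωB97M-V/def2-TZVP//B3LYP-D3(BJ)/def2-SVP in the gas phase.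

The starting point of the count is a choice as well. The complex that the two molecules form is the minimum at the reactant end of the path, and from it the calculation reports a barrier that comes to 23.4 kcal/mol in electronic energy above the complex of the two partners at ωB97M-V/def2-TZVP//B3LYP-D3(BJ)/def2-SVP in the gas phase. Its free-energy counterpart is a barrier that comes to 26.9 kcal/mol in free energy (harmonic, 1 M) above the complex of the two partners at ωB97M-V/def2-TZVP//B3LYP-D3(BJ)/def2-SVP in the gas phase. Counted from the complex of the two partners the barrier in electronic energy at B3LYP-D3(BJ)/def2-SVP in the gas phase is 11.0 kcal/mol higher than counted from the separated molecules. One caution: in a basis of this size each partner borrows the other's basis functions once the two are close, which lowers the complex and the transition state by a few kcal/mol against the separated molecules (basis-set superposition).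

What remains is where the step leads. The reaction has a reaction energy of -30.3 kcal/mol in electronic energy between the separate, relaxed molecules of the two sides at ωB97M-V/def2-TZVP//B3LYP-D3(BJ)/def2-SVP in the gas phase. The blind forecast of -28.0 kcal/mol for the reaction energy in electronic energy between the separate, relaxed molecules of the two sides at ωB97M-V/def2-TZVP//B3LYP-D3(BJ)/def2-SVP in the gas phase came out 2.3 kcal/mol too high. The path has a reaction energy of -22.6 kcal/mol in electronic energy between the minima at the two ends of the path at ωB97M-V/def2-TZVP//B3LYP-D3(BJ)/def2-SVP in the gas phase. The same path has a reaction energy of -14.2 kcal/mol in electronic energy between the minima at the two ends of the path at B3LYP-D3(BJ)/def2-SVP in the gas phase.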